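The bonds that have to be made and broken can be read off the reaction as drawn: `C1CC[S:2]C1.N#Cc1cccc([C:4](=[O:7])[O:5][OH:8])c1>>C1CC[S:2](=[O:8])C1.N#Cc1cccc([C:4]([OH:7])=[O:5])c1`. Two bonds form, S2-O8 and H8-O7, and two break, O8-H8 and O8-O5. As drawn, from left to right, this step is an oxidation of a sulfide or thiophene at sulfur by a peracid.

The sulfide `C1CC[S:2]C1` is a saturated five-membered ring of four carbon atoms and one sulfur atom. Its sulfur, S2, is the reacting atom of this partner. S2 stands between two methylene groups of the ring and carries no hydrogen and no formal charge as drawn, and no further group sits on the ring. The peracid `N#Cc1cccc([C:4](=[O:7])[O:5][OH:8])c1` is a benzene ring with two substituents in a meta relationship: a cyano group and the peracid group. C4 is attached directly to the benzene ring and holds O7 by a double bond and O5 by a single bond. O5 is linked to O8, and O8 carries H8. The cyano group sits on a ring carbon separated by one further ring carbon from the one that bears C4.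

The account of the step starts at O8. This oxygen passes from the peracid to the sulfide: S2-O8 forms and O8-O5 is lost. In the product `[O:8]=[S:2]1CCCC1`, a sulfoxide, S2 carries O8, drawn with a double bond, and the two methylene groups still flank S2. H8 stays behind on the acid side: O8-H8 breaks and H8-O7 forms, placing this hydrogen on the oxygen that was the carbonyl oxygen of the peracid. At C4 the two carbon-oxygen bonds exchange their drawn orders in the same step: O5-C4 rises to a double bond, and C4-O7 drops to a single bond. The second product, `N#Cc1cccc(C(=O)O)c1`, is a carboxylic acid, with its cyano group and benzene ring as they were in the peracid. How far have the four forming and breaking bonds come at the saddle point of this step?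

How far a bond has come means the share that it has made of its change in Wiberg bond order between the path's two ends; energies are electronic, at B3LYP-D3(BJ)/def2-SVP, in the gas phase, counted from the complex of the two partners. 11.4 kcal/mol up to the saddle point, -43.5 kcal/mol from end to end of the path. The saddle point has S2-O8 at 2.22 Å (bond order 0.41), H8-O7 at 1.75 Å (bond order 0.11), O8-H8 at 1.00 Å (bond order 0.75) and O8-O5 at 1.78 Å (bond order 0.55). There the four forming and breaking bonds have come 23% of their way on the mean; in its class, 74 steps computed alike, the median is 26% and eight of ten lie between 22% and 32%: this step lies at the lower edge of that span, within a point of its end. Of these steps the half with a reaction energy of -41.7 kcal/mol or under has its saddle points at a median of 24%, the other half at 28%: in this class the bonds have come less far at the saddle points of the more downhill steps; this step is of the more downhill half. Taken class by class, 116 classes computed alike: the classes' saddle points lie at a median of 27% in the third with the most downhill median reaction energies (-107.7 kcal/mol to -31.9 kcal/mol), 40% in the middle third, 51% in the third at the uphill end (-6.0 kcal/mol to +37.8 kcal/mol); this step's class, at -41.7 kcal/mol, belongs to the first third; for related steps textbooks know this direction, the more downhill the earlier the saddle point, as the Hammond postulate. Eight of ten or more of the steps of this step's class keep within 6 points of its median; allow for as much on a next step of the class; less far the more downhill that next step is. The def2-SVP basis is too small for the bonds of oxidised sulfur. This step's reaction energy is better taken from ωB97M-V/def2-TZVP, which on the same geometries gives -54.7 kcal/mol. At ωB97M-V/def2-TZVP the median reaction energy for this step's class would be about -52 kcal/mol in place of -41.7 kcal/mol.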